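What can be read off the drawings alone? The allene `C=[C:7]=[CH:1]C` carries a methyl group on C1, and C1 is doubly bonded to the central carbon C7, which holds a terminal methylene group on its other side. In cyanamide `[N:2]#[C:3]N` the carbon C3 bears an amino group and is triply bonded to the nitrogen N2. The product `C=[C:7]1[N:2]=[C:3](N)[CH:1]1C` is a ring of four atoms with the methylene group still attached from outside. Two bonds are made: C1-C3 forms and C7-N2 forms. Within the ring C1-C7 drops to a single bond and C3-N2 drops to a double bond. No bond is broken outright.

What would one expect without a computer? The forecaster reasoned that a thermal closure of two pi systems to so small a ring is disfavoured by orbital symmetry, so that the path should be strongly uneven. It thought that the amino lone pair makes N2 the nucleophilic end of cyanamide. The forecaster argued that the allene is most easily attacked at its central carbon, since an allyl-type fragment would then spread the charge. C7-N2 was therefore expected to change before C1-C3, and the profile was expected to run in two stages over one barrier. The forecaster judged that the barrier should be high, since the nitrile nitrogen would be a weak nucleophile and the lost pi bonding would go uncompensated. It reasoned that the allene would have to deform and the nitrogen bond would have to be made in part, so that the transition state should be central.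

Before any number can be weighed, two conventions have to be fixed. On energies: unless something else is named, an energy here is an electronic energy at B3LYP-D3(BJ)/def2-SVP in the gas phase, and a barrier is counted from the complex of the two partners. On bonding: by bond order is meant the Wiberg bond order in the IAO basis, by charge the IAO charge.

Where do the four reacting atoms stand at the start of the bond changes, and what has been paid by then? In the calculation, 3% into the stretch of the path in which the bonds change, the electronic energy at B3LYP-D3(BJ)/def2-SVP in the gas phase stands at 45.2 kcal/mol above the complex of the two partners; C1-C3 is 2.35 Å long (bond order 0.05), C7-N2 is 2.25 Å long (0.07).

How high is the top? The path passes over a 55.0 kcal/mol barrier in electronic energy above the complex of the two partners at B3LYP-D3(BJ)/def2-SVP in the gas phase. Does a second level say something else? On the same geometries it returns a 59.6 kcal/mol barrier in electronic energy above the complex of the two partners at ωB97M-V/def2-TZVP//B3LYP-D3(BJ)/def2-SVP in the gas phase. The blind forecast of 38.0 kcal/mol for the barrier in electronic energy above the complex of the two partners at B3LYP-D3(BJ)/def2-SVP in the gas phase came out 17.0 kcal/mol too low.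

Where along the stretch does that top lie? The computed path answers: the transition state lies at 31% of the stretch of the path in which the bonds change. As to its position, the blind forecast that the transition state would be central does not hold: judged by how far the bond changes have come, the transition state is early.

Which of the two new bonds moves ahead of the other? For the nitrogen end, C7-N2 reaches half of its change at 41% of the stretch of the path in which the bonds change; for the carbon end, C1-C3 reaches half of its change at 51% of that stretch. The sequence: the blind forecast that C7-N2 would change before C1-C3 along the path has the numbers leaning in its favour: they put C7-N2 ahead, though not by enough on every measure for a firm call.

Is there a pause between them? On the shape of the profile, the forecast that the path would run in two stages does not hold: along the path the bonds change in one stage.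

What remains to be looked at is the ring near the product end, its two new bonds and the energy still left. There, 75% into the stretch of the path in which the bonds change, the electronic energy at B3LYP-D3(BJ)/def2-SVP in the gas phase stands at 23.3 kcal/mol above the complex of the two partners; C1-C3 is 1.71 Å long (bond order 0.81), C7-N2 is 1.51 Å long (0.90).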